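Let us start with which groups sit around the reacting atoms, and here is the step on the board: `COC(OC)[CH2:1][C:6](=[O:4])[N-:5][O:3][C:8](C)=O>>COC(OC)[CH2:1][N:5]=[C:6]=[O:4].C[C:8](=O)[O-:3]`. N5 carries the formal negative charge and has two neighbours, the carbonyl carbon C6 and the oxygen O3. O3 bears an acetyl group through C8, while C6 bears the double-bonded oxygen O4 and the methylene carbon C1. Beyond C1 we find a carbon with two methoxy groups.

Now we compare the two sides of the arrow. C1-N5 forms, C1-C6 breaks and N5-O3 breaks. C6-N5 rises to a double bond. On the right we have two separate ions or molecules: the neutral chain ending in N5, C6 and O4, and the acetate ion, which has taken O3 with it.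

As drawn, from left to right, this step is a Lossen rearrangement of an O-acyl hydroxamate anion to an isocyanate and a carboxylate ion.

What would we predict from these structures alone? The forecaster pictured C1 migrating from C6 to N5 in one concerted motion with acetate leaving. It reasoned that acetate would be a good leaving group and that the surrounding continuum would stabilise the charge growing on O3. It judged that a primary methylene should migrate readily enough in an anion. The forecaster expected the lone pair on N5 to push the migration along. It concluded that a synchronous shift should keep the barrier down. The forecaster argued that trading the weak nitrogen-oxygen bond for an isocyanate and a free acetate should make the step clearly downhill.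

Before we write an energy on the board, we fix our convention: the level is ωB97M-V/def2-TZVP//B3LYP-D3(BJ)/ma-def2-SVP (with p functions on hydrogen) in a conductor-like polarizable continuum model of water and the energies are given in electronic energy, unless something else is named; a barrier is counted from the reactant at its lowest located minimum; the geometries were optimised in that medium too.

The calculation finds a 32.4 kcal/mol barrier in electronic energy above the reactant at its lowest located minimum at ωB97M-V/def2-TZVP//B3LYP-D3(BJ)/ma-def2-SVP (with p functions on hydrogen) in a conductor-like polarizable continuum model of water.

The blind forecast of 23.0 kcal/mol for the barrier in electronic energy above the reactant at its lowest located minimum at ωB97M-V/def2-TZVP//B3LYP-D3(BJ)/ma-def2-SVP (with p functions on hydrogen) in a conductor-like polarizable continuum model of water came out 9.4 kcal/mol too low.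

That saddle point can carry several numbers, so we go through the kinds of energy one at a time. Zero-point energy is the vibrational energy that a molecule retains even in its lowest vibrational state. With that term included, we write a 29.4 kcal/mol barrier in electronic energy with zero-point energy above the reactant at its lowest located minimum at ωB97M-V/def2-TZVP//B3LYP-D3(BJ)/ma-def2-SVP (with p functions on hydrogen) in a conductor-like polarizable continuum model of water. Next on the board comes a 30.1 kcal/mol barrier in enthalpy above the reactant at its lowest located minimum at ωB97M-V/def2-TZVP//B3LYP-D3(BJ)/ma-def2-SVP (with p functions on hydrogen) in a conductor-like polarizable continuum model of water. The step to free energy gives a 27.9 kcal/mol barrier in free energy (harmonic, 1 atm) above the reactant at its lowest located minimum at ωB97M-V/def2-TZVP//B3LYP-D3(BJ)/ma-def2-SVP (with p functions on hydrogen) in a conductor-like polarizable continuum model of water. Giving the low modes their own treatment, we have a 28.4 kcal/mol barrier in free energy (low modes after Grimme, 1 atm) above the reactant at its lowest located minimum at ωB97M-V/def2-TZVP//B3LYP-D3(BJ)/ma-def2-SVP (with p functions on hydrogen) in a conductor-like polarizable continuum model of water. Now we change the standard state, and the harmonic treatment gives a 27.9 kcal/mol barrier in free energy (harmonic, 1 M) above the reactant at its lowest located minimum at ωB97M-V/def2-TZVP//B3LYP-D3(BJ)/ma-def2-SVP (with p functions on hydrogen) in a conductor-like polarizable continuum model of water. Beside it we write a 28.4 kcal/mol barrier in free energy (low modes after Grimme, 1 M) above the reactant at its lowest located minimum at ωB97M-V/def2-TZVP//B3LYP-D3(BJ)/ma-def2-SVP (with p functions on hydrogen) in a conductor-like polarizable continuum model of water.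

Next we leave the structures alone and change only the method that prices them. With the saddle point and the minima on both sides kept as optimised at B3LYP-D3(BJ)/ma-def2-SVP (with p functions on hydrogen), the barrier in electronic energy above the reactant at its lowest located minimum in a conductor-like polarizable continuum model of water comes to 29.8 kcal/mol at B3LYP-D3(BJ)/ma-def2-SVP (with p functions on hydrogen), 33.2 kcal/mol at M06-2X/def2-TZVP, 31.2 kcal/mol at PBE0-D3(BJ)/def2-TZVP, 31.8 kcal/mol at ωB97X-D/def2-TZVP and 32.4 kcal/mol at ωB97M-V/def2-TZVP.

Finally, we follow the path to where the step leads. The path ends with a reaction energy of -28.6 kcal/mol in electronic energy between the minima at the two ends of the path at ωB97M-V/def2-TZVP//B3LYP-D3(BJ)/ma-def2-SVP (with p functions on hydrogen) in a conductor-like polarizable continuum model of water. The same two minima also carry a reaction energy of -32.6 kcal/mol in electronic energy between the minima at the two ends of the path at B3LYP-D3(BJ)/ma-def2-SVP (with p functions on hydrogen) in a conductor-like polarizable continuum model of water. We add a reaction energy of -24.8 kcal/mol in electronic energy between the separate, relaxed molecules of the two sides at ωB97M-V/def2-TZVP//B3LYP-D3(BJ)/ma-def2-SVP (with p functions on hydrogen) in a conductor-like polarizable continuum model of water.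

The blind forecast of -24.0 kcal/mol for the reaction energy in electronic energy between the separate, relaxed molecules of the two sides at ωB97M-V/def2-TZVP//B3LYP-D3(BJ)/ma-def2-SVP (with p functions on hydrogen) in a conductor-like polarizable continuum model of water came out 0.8 kcal/mol too high, which counts as a hit.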